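`c1coc(-[c:5]2nc[cH:4][n:9][n:6]2)c1.COB(OC)[C:1]#[CH:2]`

C5-C2 and C4-C1 have to be made, and C5-N6 and N9-C4 have to be broken, in this step: `c1coc(-[c:5]2nc[cH:4][n:9][n:6]2)c1.COB(OC)[C:1]#[CH:2]>>COB(OC)[c:1]1[cH:4]cn[c:5](-c2ccco2)[cH:2]1.[N:9]#[N:6]`. The first reactant, `c1coc(-[c:5]2nc[cH:4][n:9][n:6]2)c1`, is a six-membered ring with three nitrogens, N6 and N9 side by side, and a furan ring on C5. The alkyne `[CH:2]#[C:1]B(OC)OC` carries boron with two methoxy groups on C1 and a hydrogen on C2. In the drawn product `COB(OC)[c:1]1[cH:4]cn[c:5](-c2ccco2)[cH:2]1` the new six-membered ring holds one nitrogen, with the furan ring on C5 and the boron on C1, and N9 and N6 leave as `N#N`.

The step drawn here, read from left to right, is a Diels-Alder reaction of a triazine or pyridazine with an alkyne in which dinitrogen leaves in the same kinetic step. From the saddle point the path followed at this level leads down to the aromatic ring and dinitrogen and passes the bicyclic adduct's geometry without stopping at a minimum.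

A chemist planning this step wants two answers from the calculation: where the top of the climb lies, and in what order the bonds move. The setting, unless another is named: electronic energy, B3LYP-D3(BJ)/def2-SVP, the gas phase, with a barrier measured from the complex of the two partners. Here charges are IAO charges and bond orders are Wiberg bond orders in the IAO basis.

Where does the transition state lie on the stretch in which these bonds change? 16% of the stretch of the path in which the bonds change lies before the transition state. How high is that saddle point? The calculation finds a barrier that comes to 28.6 kcal/mol above the complex of the two partners, in electronic energy at B3LYP-D3(BJ)/def2-SVP in the gas phase. Right beside it stands a barrier that comes to 28.3 kcal/mol above the complex of the two partners, in electronic energy at ωB97M-V/def2-TZVP//B3LYP-D3(BJ)/def2-SVP in the gas phase. How far have the bond changes come at that point? Judged by how far the bond changes have come at the transition state, 22% on average (under 40% early, over 60% late), the transition state is early; the per cent of the stretch says where it lies on the way, which is another measure.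

The bonds to look at are C5-C2 and C4-C1 on the new side and C5-N6 and N9-C4 on the old side. 16% of the way along the stretch of the path in which the bonds change, the electronic energy at B3LYP-D3(BJ)/def2-SVP in the gas phase lies 28.6 kcal/mol above the complex of the two partners; C5-C2 measures 2.07 Å (bond order 0.41), C4-C1 measures 2.14 Å (0.37), C5-N6 measures 1.40 Å (1.16), N9-C4 measures 1.39 Å (1.23).

Do the two new bonds move as a pair? Along the path C5-C2 and C4-C1 change together. And where do C5-C2 and C4-C1 stand relative to each other at the transition state? At the transition state, C5-C2 and C4-C1 are about equally far along. Do the two bonds that break also move as a pair? Along the path N9-C4 and C5-N6 change together, and N9-C4 and C5-N6 are about equally far along at the transition state. Do the new bonds and the breaking bonds change together or one after the other? Along the path C5-N6 lags behind C5-C2, and along the path C4-C1 changes before N9-C4. At which point on the stretch has each new bond made half of its change? C5-C2 has made half of its change by 25% of the stretch of the path in which the bonds change, and C4-C1 has made half of its change by 27% of that stretch. And the two bonds on their way out? C5-N6 has made half of its change by 74% of that stretch, and N9-C4 has made half of its change by 74% of that stretch. The path runs in two stages through a single transition state, with no minimum between them.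

Now take C5-N6 and N9-C4 once more, beside C5-C2 and C4-C1. 98% of the way along the stretch of the path in which the bonds change, the electronic energy at B3LYP-D3(BJ)/def2-SVP in the gas phase lies 41.4 kcal/mol below the complex of the two partners; C5-C2 measures 1.42 Å (bond order 1.31), C4-C1 measures 1.42 Å (1.32), C5-N6 measures 2.21 Å (0.12), N9-C4 measures 2.24 Å (0.12). The path goes on beyond the point at 98% of that stretch: the energy there is still 43.3 kcal/mol above the minimum at the product end of the path. For the step as drawn, the calculation arrives at a -84.7 kcal/mol reaction energy between the minima at the two ends of the path, in electronic energy at B3LYP-D3(BJ)/def2-SVP in the gas phase.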